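`C/[N:1]=[N+:2](\C)[N-:3]C(=O)C(F)(F)F.COC(=O)[CH:5]=[CH2:9]>>COC(=O)[C@@H:5]1[N:1](C)[N:2](C)[N:3](C(=O)C(F)(F)F)[CH2:9]1`

`C/[N:1]=[N+:2](\C)[N-:3]C(=O)C(F)(F)F.N#CC[CH:5]=[CH2:9]>>C[N:1]1[N:2](C)[N:3](C(=O)C(F)(F)F)[CH2:9][C@H:5]1CC#N`

The pair shown is made of two reactions of a single class: from left to right as drawn, a 1,3-dipolar cycloaddition of an azimine to an alkene each time.

The single change between the two reactions is the group on C5 of the alkene: a methoxycarbonyl group in the methoxycarbonyl member, a cyanomethyl group in the cyanomethyl member. The left-hand side of each member holds two separate molecules. One is the azimine, identical in both members, an open chain of three nitrogen atoms: N1 is doubly bonded to N2, which bears a formal positive charge, and N3 bears a formal negative charge. Methyl groups stand on N1 and N2, a trifluoroacetyl group on N3. The other molecule is the alkene, with a double bond C5-C9 and a methylene end at C9. The right-hand side of each member is a single neutral molecule containing a saturated five-membered ring. The ring runs N1, N2, N3, C9, C5 and back to N1. Two bonds form, the same in both members: N1-C5 and N3-C9. N1-N2 drops to a single bond, and C5-C9 drops to a single bond. Both atom pairs stay bonded, and the formal charges on N2 and N3 are gone. The changed group stands directly on C5, an atom with a new bond, on both sides of each reaction. In the methoxycarbonyl member the carbonyl carbon is attached to C5. In the cyanomethyl member a methylene carbon is attached to C5, and the cyano group stands on that methylene carbon.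

Two reaction energies within 1.0 kcal/mol of each other are too close to call; otherwise the more negative one is named as the lower; structures are not part of the comparison: reactants and products are those of B3LYP-D3(BJ)/def2-SVP, and so are the harmonic frequencies; only the kind of energy changes; level and medium stay B3LYP-D3(BJ)/def2-SVP and the gas phase; right-hand side less left-hand side, taken between the separate, relaxed molecules of the two sides: that is either member's reaction energy; free energy is meant at 298.15 K, with each molecule as an ideal gas at 1 atm; both reactions join two molecules into one; the entropy lost with the free motion of two molecules enters only the free energy, with a plus sign.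

In electronic energy, -43.7 kcal/mol is computed as the reaction energy of the methoxycarbonyl member, -46.9 kcal/mol as that of the cyanomethyl member; the two differ by 3.2 kcal/mol, with the cyanomethyl member the lower.

For the reaction energy in free energy the calculation returns -24.3 kcal/mol for the methoxycarbonyl member and -26.8 kcal/mol for the cyanomethyl member: the cyanomethyl member is lower in reaction energy by 2.5 kcal/mol.

Subtracting the methoxycarbonyl member's reaction energy from the cyanomethyl member's gives the energy of a formal exchange: the cyanomethyl member's reaction forwards, the methoxycarbonyl member's backwards.

The methoxycarbonyl member's reaction energy shifts by +19.4 kcal/mol between electronic energy and free energy; the cyanomethyl member's shifts by +20.1 kcal/mol; that takes the difference from -3.2 kcal/mol to -2.5 kcal/mol: a change of 0.7 kcal/mol.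

Within the class (289 counted pairs from 214 reactions), one reaction energy shifts by 19.2 kcal/mol and a pair's difference by 0.6 kcal/mol (median sizes); in eight pairs out of ten the difference changes by 1.0 kcal/mol at most; ranking is possible in electronic energy for 224 pairs: in free energy the ranking comes out the same in 208, opposite in none, too close to call in 16; this pair was itself counted.

In the case of one more pair from this class, take the difference as it stands in electronic energy and use that value in free energy: eight pairs out of ten stay within 1.0 kcal/mol; of the 224 ranked pairs the ranking survives in 208; single reaction energies are shifted at least twice as much, 19.2 kcal/mol against 0.6 kcal/mol in the median; the 1.0 kcal/mol reflects how the differences scatter, not how accurate the harmonic treatment is.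

Carried over unchanged, this pair's difference would be off by 0.7 kcal/mol, within the 1.0 kcal/mol allowed; the cyanomethyl member stays the lower member, in electronic energy and in free energy.

How often such an estimate holds was counted on some computed cases of the class; for further cases it may hold less often.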